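On the left of `C1C[C:8]([CH:5]=[CH2:3])=[CH:4]C1.c1coc([CH:2]=[S:1])n1>>c1coc([C@H:2]2[CH2:3][CH:5]=[C:8]3CCC[C@H:4]3[S:1]2)n1`, a vinyl group sits on C8 of a cyclopentene ring, and an oxazole ring sits on C2 of a thioaldehyde, joined through the oxazole carbon between its oxygen and nitrogen. The step drawn here, read from left to right, is a hetero-Diels-Alder reaction of a diene with a thiocarbonyl compound. In the hydrocarbon, the diene runs C3, C5, C8, C4: C3 is a terminal methylene, C5 carries one hydrogen, C8 carries no hydrogen and belongs to the ring, and C4 is a ring carbon with one hydrogen. In the thioaldehyde, C2 carries one hydrogen and a double bond to S1. On the right stands a single bicyclic molecule. A six-membered ring holding one sulfur shares an edge with a five-membered all-carbon ring, and the oxazole sits on the six-membered ring. C3-C2 forms, and C4-S1 forms. C2-S1 drops to a single bond, as do C3-C5 and C8-C4. C5-C8 rises to a double bond. C2 in the product holds the oxazole, one hydrogen, S1 and C3. C4 holds one hydrogen, S1, C8 and a ring methylene. The drawing gives both C2 and C4 a defined configuration.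

The two levels differ in how the energy is computed, not in the structures: the geometries are those of B3LYP-D3(BJ)/def2-SVP; reaction energies are differences between the separate, relaxed molecules of the two sides; the energies are electronic, in the gas phase. This step's reaction energy is -36.3 kcal/mol at B3LYP-D3(BJ)/def2-SVP and -40.9 kcal/mol at ωB97M-V/def2-TZVP; that is a shift of -4.6 kcal/mol. Within the class, over 160 counted steps, the shift has a median of -3.8 kcal/mol, eight of ten from -5.9 kcal/mol to -1.6 kcal/mol; not among those counted, this step lies inside that span. With a further step of this class in hand, the reaction energy at ωB97M-V/def2-TZVP is estimated as the one at B3LYP-D3(BJ)/def2-SVP less 3.8 kcal/mol, usually to within 2.2 kcal/mol, that span's farthest reach from its median; the margin tells how well the one level can stand in for the other in this class, not how accurate either is; a margin of more than half the median (2.2 kcal/mol on 3.8 kcal/mol) leaves the sign of the shift settled in eight cases of ten and its size open between -5.9 kcal/mol and -1.6 kcal/mol: what carries over is which way, not how far. Applied to this step, the rule turns -36.3 kcal/mol into -40.1 kcal/mol (less 3.8 kcal/mol), where ωB97M-V/def2-TZVP gives -40.9 kcal/mol; the two values lie 0.8 kcal/mol apart, inside the margin; the rule aside, 4.6 kcal/mol separates the value at B3LYP-D3(BJ)/def2-SVP from the value at ωB97M-V/def2-TZVP.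

How often such an estimate holds was counted on some computed cases of the class; for further cases it may hold less often.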